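`[H]/N=[C:7](\C)[C@H:6](C)[CH2:5][NH2:9]`

Four atoms make up the ring in which everything changes at the saddle point: C5, C6, C7 and N9. Start from the reactant, `[H]/N=[C:7](\C)[C@H:6](C)[CH2:5][NH2:9]`. C7 is the imine carbon and carries a methyl group. C6 is its neighbour, with a methyl group of its own and the methylene C5. C5 holds the amino nitrogen N9. So the chain runs C7, C6, C5, N9, and the two ends of that chain are not bonded in the reactant.

The products are `C[CH:6]=[CH2:5]` and `[H]/N=[C:7](\C)[NH2:9]`. Reading across: C7-N9 forms, C6-C7 breaks and C5-N9 breaks. C6-C5 rises to a double bond, and that is the propene. The amino group ends up on the imine carbon, which gives the second fragment. One molecule in, two out, all in the same step. Whole thing for reference: `[H]/N=[C:7](\C)[C@H:6](C)[CH2:5][NH2:9]>>C[CH:6]=[CH2:5].[H]/N=[C:7](\C)[NH2:9]`.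

Geometries: the saddle point and the minima on both sides were optimised at B3LYP-D3(BJ)/def2-SVP in the gas phase. The three further levels are single points on those structures.

Questions for myself. How high is the climb through this ring? By how much does that number differ once I leave the geometry's own level? And what does the reaction energy come to at each level?

Convention before any energy: unless something else is named, an energy here is an electronic energy at B3LYP-D3(BJ)/def2-SVP in the gas phase, and a barrier is counted from the minimum at the reactant end of the path.

Shifts come ahead of the absolute values, taken in the order of the level names. Leaving out the dispersion term and keeping the basis set: set against B3LYP-D3(BJ)/def2-SVP, B3LYP/def2-SVP//B3LYP-D3(BJ)/def2-SVP moves the barrier, counted from the minimum at the reactant end of the path, by 0.8 kcal/mol, which counts as about the same, both in electronic energy in the gas phase. Next level: set against B3LYP-D3(BJ)/def2-SVP, M06-2X/def2-TZVP//B3LYP-D3(BJ)/def2-SVP raises the barrier, counted from the minimum at the reactant end of the path, by 5.1 kcal/mol, both in electronic energy in the gas phase. Then the remaining one: set against B3LYP-D3(BJ)/def2-SVP, ωB97M-V/def2-TZVP//B3LYP-D3(BJ)/def2-SVP raises the barrier, counted from the minimum at the reactant end of the path, by 5.0 kcal/mol, both in electronic energy in the gas phase.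

Now the heights themselves, same order: the barrier in electronic energy above the minimum at the reactant end of the path in the gas phase, always with the saddle point and the minima on both sides as optimised at B3LYP-D3(BJ)/def2-SVP, comes to 68.1 kcal/mol at B3LYP-D3(BJ)/def2-SVP, 68.9 kcal/mol at B3LYP/def2-SVP, 73.2 kcal/mol at M06-2X/def2-TZVP and 73.1 kcal/mol at ωB97M-V/def2-TZVP.

Reaction energies, kept apart from the barriers. At the geometry's own level the calculation finds a reaction energy of 7.0 kcal/mol in electronic energy between the minima at the two ends of the path at B3LYP-D3(BJ)/def2-SVP in the gas phase. The single point that comes next has a reaction energy of 5.2 kcal/mol in electronic energy between the minima at the two ends of the path at B3LYP/def2-SVP//B3LYP-D3(BJ)/def2-SVP in the gas phase. After it stands a reaction energy of 8.0 kcal/mol in electronic energy between the minima at the two ends of the path at M06-2X/def2-TZVP//B3LYP-D3(BJ)/def2-SVP in the gas phase. The list closes with a reaction energy of 8.1 kcal/mol in electronic energy between the minima at the two ends of the path at ωB97M-V/def2-TZVP//B3LYP-D3(BJ)/def2-SVP in the gas phase.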